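Which groups sit on and next to the reacting atoms of `C[C:2]([CH3:8])=[CH:10][CH-:5][N+:3]#[C:1]c1ccc(Cl)cc1>>C[C:2](=[CH2:8])/[CH:10]=[CH:5]\[N:3]=[CH:1]\c1ccc(Cl)cc1`?

The step drawn here, read from left to right, is a [1,6] shift of hydrogen from a methyl group, cis to the dipole on the far carbon of the vinyl group, to the nitrile carbon of a C-vinyl nitrile ylide, giving a 2-azatriene.

What does the reactant carry at the atom that gives up hydrogen? C8 is one of the two methyl carbons on C2, and it holds H8. C2 is joined by a double bond to C10, which bears one hydrogen.

What does it carry at the atom that takes the hydrogen up? C1 bears a para-chlorophenyl group and no hydrogen, and it is triply bonded to N3. N3 has the formal positive charge. Its other neighbour, C5, has the formal negative charge and bears one hydrogen, and C5 is joined to C10.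

Which bonds change? The H8-C8 bond breaks and the H8-C1 bond forms. C8-C2 rises to a double bond, C2-C10 drops to a single bond, and C10-C5 rises to a double bond.

What is new in the product, `[CH2:8]=[C:2](C)/[CH:10]=[CH:5]\[N:3]=[CH:1]\c1ccc(Cl)cc1`? It has no formal charges. C8 is a methylene end, and C1 bears the former H8 and the para-chlorophenyl group, with a double bond to N3.

Geometries from B3LYP-D3(BJ)/def2-SVP; on them electronic energies in the gas phase, barriers from the reactant at its lowest located minimum.

The barrier of this step: 12.5 kcal/mol at B3LYP-D3(BJ)/def2-SVP; 15.4 kcal/mol at ωB97M-V/def2-TZVP; the move, +2.9 kcal/mol.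

The median move among 166 steps of its class computed alike is +2.8 kcal/mol; eight of ten of those steps lie between +2.0 kcal/mol and +3.6 kcal/mol: this step lies inside that span.

What carries over to a next step computed alike is the barrier at B3LYP-D3(BJ)/def2-SVP plus the class's median, with an allowance of 0.8 kcal/mol, as an estimate of the barrier at ωB97M-V/def2-TZVP: no fewer than eight of ten counted steps lay within the allowance.

This step's own barriers, 12.5 kcal/mol at B3LYP-D3(BJ)/def2-SVP and 15.4 kcal/mol at ωB97M-V/def2-TZVP, differ by 2.9 kcal/mol; the class's median added gives a sum of 15.3 kcal/mol, 0.1 kcal/mol away: within the allowance.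

This step belongs to the 166 steps counted.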